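`CC(=O)[C@@H]1C[N:7]([Si:3](C)(C)C)[C:5]1=[O:4]>>CC(=O)[C@@H]1C[N:7]=[C:5]1[O:4][Si:3](C)(C)C`

`C[Si:3](C)(C)[N:7]1CC[C:5]1=[O:4]>>C[Si:3](C)(C)[O:4][C:5]1=[N:7]CC1`

As drawn, from left to right, either reaction is a 1,3-shift of a silyl group from nitrogen to oxygen.

One change separates the two: the acetyl member has an acetyl group where the hydrogen member has a plain hydrogen, on one ring carbon. Each reactant is a four-membered cyclic amide with a trimethylsilyl group on the ring nitrogen. Reading round the ring: N7, a methylene carbon, the carbon that bears the changed group, then C5, which closes back onto N7. C5 is the carbonyl carbon and carries O4 by a double bond; Si3 is the silicon on N7. In both members Si3-O4 forms and Si3-N7 breaks. As drawn, N7-C5 rises to a double bond and C5-O4 drops to a single bond. The changed group sits on the ring carbon bonded to C5, two bonds from N7 and two from O4. That ring carbon has no bond made or broken in the drawing, and the same goes for the atoms of the acetyl group. In the acetyl member it is a stereocentre, drawn with one configuration on both sides of the arrow. Each product keeps the four-membered ring, now a cyclic imine with its double bond between N7 and C5, and O4 on C5 holds the trimethylsilyl group.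

The numbers compared are barriers at B3LYP-D3(BJ)/def2-SVP in the gas phase; which barrier is the lower is said only for gaps over 1.0 kcal/mol; the geometries come from B3LYP-D3(BJ)/def2-SVP for both kinds of energy, the harmonic frequencies from the same level; for either member a barrier is the height above the reactant at its lowest located minimum; the free energies are for 298.15 K, each molecule taken as an ideal gas at 1 atm. For the acetyl member the barrier in electronic energy is 41.1 kcal/mol, for the hydrogen member it is 38.8 kcal/mol: the hydrogen member has the lower barrier, by 2.3 kcal/mol. In free energy one finds a barrier of 41.3 kcal/mol for the acetyl member and of 39.6 kcal/mol for the hydrogen member; the gap is 1.7 kcal/mol, and the lower barrier is the hydrogen member's. From electronic energy to free energy the acetyl member's barrier moves by +0.2 kcal/mol and the hydrogen member's by +0.8 kcal/mol; the gap, the hydrogen member's barrier less the acetyl member's, goes from -2.3 kcal/mol to -1.7 kcal/mol: a move of 0.6 kcal/mol. With 236 pairs of 163 reactions of this class counted, a gap moves by 0.5 kcal/mol in the median where a barrier moves by 0.6 kcal/mol (sizes alone), and by 1.2 kcal/mol or less in eight pairs of ten; 158 of the pairs have a gap that is called in electronic energy: in free energy the order is kept in 127 of these, turned round in 2 and too close to call in 29; this pair is among those counted. Turning to a further pair of the class, the gap in electronic energy stands for the gap in free energy, give or take 1.2 kcal/mol in eight cases of ten; against a gap's 0.5 kcal/mol, a barrier's own median move is 0.6 kcal/mol: more, but not twice as much; how true the harmonic treatment is lies outside these numbers. This pair's own move of the gap, 0.6 kcal/mol, lies within the 1.2 kcal/mol that covers eight cases of ten; the pair's order holds: the hydrogen member has the lower barrier in electronic energy and in free energy.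

How often such an estimate holds was counted on some computed cases of the class; for further cases it may hold less often.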